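`[F:8][C:5][F:2].CC(=O)[C:6]#[C:7]C(C)(C)C`

Do C5-C6, C5-C7 and C6-C7 have to be made or broken in `[F:8][C:5][F:2].CC(=O)[C:6]#[C:7]C(C)(C)C>>CC(=O)[C:6]1=[C:7](C(C)(C)C)[C@:5]1([F:8])[F:2]`?

As drawn, from left to right, this step is an addition of a singlet carbene to an alkyne (a cyclopropene forms).

What are the two molecules? One is difluorocarbene. Its carbon, C5, carries two bonds, one to F8 and one to F2, and no formal charge. The other is an alkynyl ketone, with a carbon-carbon triple bond between C6 and C7.

What stands on the two alkyne carbons? C6 carries the acetyl group, joined through its carbonyl carbon. C7 carries the tert-butyl group, joined through its quaternary carbon. Neither alkyne carbon bears a hydrogen, and the two ends of the triple bond carry different groups. The carbonyl group and the three methyl groups of the tert-butyl group stand apart from the bonds that change as drawn.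

Which bonds change as drawn? C5-C6 forms and C5-C7 forms, both in the same step, so two new bonds start from C5. C6-C7 drops to a double bond. No bond breaks as drawn, and every atom keeps the neighbours it had. F8 and F2 stay on C5 on both sides of the arrow, each by a single bond as drawn.

What is new in the product? A three-membered carbon ring closes through C5, C6 and C7. The acetyl and tert-butyl groups stand on its double bond, and the two fluorines stand on its saturated carbon, C5.

Both barriers are electronic energies in the gas phase, counted from the complex of the two partners, on geometries from B3LYP-D3(BJ)/def2-SVP. Counted from the separated molecules this step's barrier at B3LYP-D3(BJ)/def2-SVP is 0.8 kcal/mol: the two first bind to a complex 5.6 kcal/mol below them, and it is from that complex that the climb to the saddle point starts; so the barriers here count from it. Keep basis-set superposition in mind: with a double-zeta basis, partners that sit close use each other's basis functions, so the complex and the saddle point both come out a few kcal/mol too low relative to the separated molecules.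

+4.2 kcal/mol: by so much this step's barrier moves from B3LYP-D3(BJ)/def2-SVP, 6.4 kcal/mol, to ωB97M-V/def2-TZVP, 10.6 kcal/mol. That move has a median of +3.5 kcal/mol in its class (111 steps computed alike) and runs from +2.4 kcal/mol to +5.5 kcal/mol in eight of ten: this step lies inside that span. Add the class's median to a barrier at B3LYP-D3(BJ)/def2-SVP: in eight of ten or more of these steps the sum lay within 2.0 kcal/mol of the barrier at ωB97M-V/def2-TZVP; on a next step of the class allow for as much. For this step too the sum came within the allowance: 9.9 kcal/mol, 0.7 kcal/mol from its barrier at ωB97M-V/def2-TZVP; with nothing added the two barriers lie 4.2 kcal/mol apart; this step is one of the 111 steps counted.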